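Which groups sit on the reacting atoms, and which sit one atom away from them? The reaction as drawn is `COC(=O)C[N-:7]/[N+:8](C)=[N:6]/C.FC(F)(F)[C:9]#[CH:4]>>COC(=O)C[N:7]1[N:8](C)[N:6](C)[CH:4]=[C:9]1C(F)(F)F`. The step drawn here, read from left to right, is a 1,3-dipolar cycloaddition of an azimine to an alkyne.

What does the azimine carry? Its three nitrogens make a chain: N7, N8, N6. N7 stands at one end of the chain, bears the formal negative charge and holds a methylene group. That methylene is bonded to the carbonyl carbon of a methyl ester, so the ester group sits one atom away from N7. N8, the middle nitrogen, bears the formal positive charge and a methyl group. N6, at the other end, carries a methyl group of its own and is drawn with a double bond to N8.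

What does the alkyne carry? In `[CH:4]#[C:9]C(F)(F)F` the triple bond joins C4 and C9. C4 is the terminal carbon and holds a hydrogen. C9 holds the trifluoromethyl group, whose three fluorines stand on the carbon bonded to C9.

Which new bonds are drawn? Two bonds form, N6-C4 and N7-C9. The nitrogen with the methyl group at the end of the chain joins the carbon that bears the hydrogen. The nitrogen with the ester-bearing methylene joins the carbon that bears the trifluoromethyl group. No bond breaks as drawn.

What becomes of the bonds already present? N6-N8 drops to a single bond. C4-C9 goes from a triple bond to a double bond. N8-N7 is drawn as a single bond on both sides of the arrow, and the formal charges on N7 and N8 are absent from the product.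

What does the product look like? `COC(=O)C[N:7]1[C:9](C(F)(F)F)=[CH:4][N:6](C)[N:8]1C` holds a five-membered ring made of N7, N8, N6, C4 and C9, with the double bond between C4 and C9. Every group stays on its atom: the methylene and its ester on N7, a methyl group on N8 and on N6, the hydrogen on C4, the trifluoromethyl group on C9.

What stands at the top of the path? At the saddle point the reacting atoms form a ring of five atoms. Where does that point lie between the two ends of the path?

How far a bond has come means the share that it has made of its change in Wiberg bond order between the path's two ends; energies are electronic, at B3LYP-D3(BJ)/def2-SVP, in the gas phase, counted from the complex of the two partners. The step has a barrier of 13.4 kcal/mol and a reaction energy of -62.4 kcal/mol. The saddle point in numbers: N6-C4 2.00 Å (bond order 0.40) and N7-C9 2.35 Å (bond order 0.24).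

At the saddle point the two forming bonds have come 29% of their way on the mean; its class, 158 steps computed alike, has a median of 30%, with eight of ten from 28% to 32%: this step lies at the lower edge of that span, within a point of its end. These steps split at their median reaction energy, -51.5 kcal/mol: the more downhill half has its saddle points at a median of 29%, the other half at 30%: within a point of each other: in this class the two halves do not part; this step is of the more downhill half. Three classes computed alike, in the order of their median reaction energies, each with that median and with the median of how far the bonds have come at its saddle points: this step's own class, 158 steps: -51.5 kcal/mol, 30%; 90 steps of the kind a [3,3]-sigmatropic rearrangement of an allylic imidate to an amide (the Overman type): -19.1 kcal/mol, 45%; 46 steps of the kind a 1,3-shift of a silyl group from nitrogen to oxygen: +9.2 kcal/mol, 51%. Eight of ten or more of the steps of this step's class keep within 2 points of its median; allow for as much on a next step of the class.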